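`C[C:9]#[N+:6][O-:7].C[C:5](C(F)(F)F)=[O:8]`

Exam question: what does this step do to the atoms of its two molecules, and where does it stand within its class?

A methyl group sits on C9 of `C[C:9]#[N+:6][O-:7]`, where C9 is triply bonded to N6, N6 carries a positive formal charge and its neighbour O7 a negative one. A methyl group and a trifluoromethyl group sit on C5 of the ketone `C[C:5](C(F)(F)F)=[O:8]`, where C5 is doubly bonded to O8. The product side holds one molecule, `C[C:9]1=[N:6][O:7][C@@:5](C)(C(F)(F)F)[O:8]1`. As drawn, from left to right, this step is a 1,3-dipolar cycloaddition of a nitrile oxide to a carbonyl group.

The nitrile oxide supplies the three-atom chain C9, N6, O7, and the ketone supplies the pair C5, O8. Two bonds form: C9-O8 joins the nitrile carbon to the carbonyl oxygen, and O7-C5 joins the oxide oxygen to the carbonyl carbon. No pair of bonded atoms is parted. O8-C5 drops to a single bond, and C9-N6 is drawn as a double bond on the product side. The product is a ring of five atoms: C9, N6, O7, C5 and O8. The formal charges on N6 and O7 are gone. C5 now bears four different groups, O7, O8, the methyl group and the trifluoromethyl group, and is drawn with one configuration.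

Electronic energies in the gas phase are used throughout; the geometries come from B3LYP-D3(BJ)/def2-SVP and stay the same at both levels; by reaction energy is meant the difference between the separate, relaxed molecules of the two sides. At B3LYP-D3(BJ)/def2-SVP this step's reaction energy is -37.2 kcal/mol; at B3LYP-D3(BJ)/def2-TZVP it is -32.4 kcal/mol; that is a shift of +4.8 kcal/mol. Among the 73 steps counted for this class, the median shift is +3.9 kcal/mol, with eight of ten between +2.8 kcal/mol and +4.9 kcal/mol; this step is among those counted and lies inside that span. For a further step in this class, the estimate of the reaction energy at B3LYP-D3(BJ)/def2-TZVP is the value at B3LYP-D3(BJ)/def2-SVP plus 3.9 kcal/mol, allowing 1.1 kcal/mol (how far that span reaches from its median); what the margin covers is the shift's spread among the counted steps, not the error of either level. Applied to this step, the rule turns -37.2 kcal/mol into -33.3 kcal/mol (plus 3.9 kcal/mol); the calculation at B3LYP-D3(BJ)/def2-TZVP has -32.4 kcal/mol, a gap of 0.9 kcal/mol, inside the margin. This step's reaction energy is better taken from ωB97M-V/def2-TZVP, which on the same geometries gives -44.2 kcal/mol.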